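`C[C@H:9]1[CH:1]=[C:6](C(F)F)[CH2:5][N:2]=[N:3]1`

The methyl group sits on C9, a saturated ring carbon that also carries one hydrogen, is a stereocentre as drawn, and is bonded to N3. The difluoromethyl group sits on C6, a carbon of the ring's carbon-carbon double bond. C6 is bonded to C5, a methylene carbon with two hydrogens, and C5 is bonded to N2. C1, the other carbon of that double bond, carries one hydrogen and is bonded to C9. The molecule is a six-membered ring of four carbon atoms and two nitrogen atoms, with one carbon-carbon double bond and one nitrogen-nitrogen double bond. Its labelled structure is `C[C@H:9]1[CH:1]=[C:6](C(F)F)[CH2:5][N:2]=[N:3]1`, and going round the ring the atoms run C9, C1, C6, C5, N2, N3, with N3 bonded back to C9. The reaction as drawn is `C[C@H:9]1[CH:1]=[C:6](C(F)F)[CH2:5][N:2]=[N:3]1>>C/[CH:9]=[CH:1]/[C:6](C(F)F)=[CH2:5].[N:2]#[N:3]`. C9-N3 breaks and C5-N2 breaks, which opens the ring and sets the two nitrogen atoms free as dinitrogen, `[N:2]#[N:3]`. N2-N3 rises to a triple bond. C9-C1 rises to a double bond and C6-C5 rises to a double bond, while C1-C6 drops to a single bond. The organic product is `[CH2:5]=[C:6](/[CH:1]=[CH:9]/C)C(F)F`, an open-chain diene whose four-carbon backbone runs C9, C1, C6, C5, and no ring remains in it. The methyl group stays on C9, which keeps its one hydrogen and is a stereocentre no longer; this end of the diene is drawn as the E isomer. C1 keeps its hydrogen. The difluoromethyl group stays on C6, an inner carbon of the diene, and C5 is the methylene end of the diene, with its two hydrogens. This reaction's class has a card, which rests on 36 reactions of our own computing; each is, as drawn, a retro-Diels-Alder loss of dinitrogen from a 3,6-dihydropyridazine to a diene, and has a path that joins its two ends; all of them start from a 3,6-dihydropyridazine with groups beside nitrogen and on the double bond, and vary in the group on a double-bond carbon of 3,6-dihydropyridazine, with a fixed methyl group on the saturated ring carbon on the far side of the double bond. A barrier counts from the minimum at the reactant end of the path; all energies are electronic, at ωB97M-V/def2-TZVP//B3LYP-D3(BJ)/def2-SVP in the gas phase. On the card the middle eight tenths of the barriers run from 11.6 kcal/mol to 12.9 kcal/mol, around a median of 12.3 kcal/mol. With each member left out in turn, the median of the others misses its barrier by 0.5 kcal/mol on the mean and comes within two kcal/mol for 97% of them. Made without this reaction, the estimate is 12.3 kcal/mol. Calculated, the barrier is 12.3 kcal/mol. Against the card's middle eight tenths this barrier lies inside the span. The estimate came out exactly right, to the tenth; the card's mean error is 0.5 kcal/mol. At the saddle point, C9-N3 measures 1.84 Å to 1.90 Å in eight of ten of the card's reactions, 1.87 Å by the card's estimate and 1.90 Å in the calculation; C5-N2 measures 1.74 Å to 1.81 Å in eight of ten of the card's reactions, 1.78 Å by the card's estimate and 1.77 Å in the calculation. Judged by how far the bond changes have come, the transition state is early.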